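Start with what is drawn. The reactant `CC[C:1](=[O:2])/C=[CH:7]\[C:4]([NH2:9])=O` carries an ethyl ketone at one end of a cis alkene and a primary amide at the other. C1 is the ketone carbon, bearing the ethyl group and O2. C7 is the alkene carbon attached to the amide carbon C4. C4 bears its own oxygen and the nitrogen N9, and H9 is one of the hydrogens on N9. The cis arrangement puts the amide and the ketone on the same side of the double bond.

The products are `CC[C:1]1([OH:2])C=[CH:7]1` and `[NH:9]=[C:4]=O`. To get there, C1-C7 forms and closes a three-membered ring. O2-H9 forms, giving a hydroxyl group on C1. C4-C7 breaks and sets the amide carbon free. N9-H9 breaks. The reacting atoms make up a ring of six atoms at the transition state.

What would one expect from the structures alone? The forecaster reasoned that the small unsaturated ring would be costly to make and that the conjugation of ketone, alkene and amide would be given up. It reasoned that the step should therefore run against a heavy energy bill, and it expected a late transition state. The forecaster thought that C1 would have to give up its double bond to oxygen so that the ring could close. It expected the hydrogen to move ahead of the carbon skeleton, with N9-H9 giving way before O2-H9 is made. The forecaster concluded that the path would run in two stages through its single transition state. For the height of the climb it expected a very high value.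

Now along the path. Two conventions are needed: the bond orders are of Wiberg's kind, in the IAO basis, and energies are given in electronic energy at B3LYP-D3(BJ)/def2-SVP in the gas phase, unless something else is named, and a barrier is counted from the minimum at the reactant end of the path.

The place to look is the top of the path, where all four changing bonds can be inspected side by side: at 51% of the stretch of the path in which the bonds change the electronic energy at B3LYP-D3(BJ)/def2-SVP in the gas phase is 89.9 kcal/mol above the minimum at the reactant end of the path, with C1-C7 at 1.86 Å (bond order 0.51), O2-H9 at 1.07 Å (0.57), C4-C7 at 2.21 Å (0.30), N9-H9 at 1.44 Å (0.30). On the location of that point, the transition state lies at 51% of the stretch of the path in which the bonds change. On the position: the blind forecast that the transition state would be late holds: judged by how far the bond changes have come, the transition state is late.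

The next thing to examine is the hydrogen between its two partners. Here N9-H9 is half changed at 43% of the stretch of the path in which the bonds change, and O2-H9 is half changed at 43% of that stretch. On the sequence: the blind forecast that N9-H9 would change before O2-H9 along the path does not hold: along the path N9-H9 and O2-H9 change together. On the shape of the path: the forecast that the path would run in two stages does not hold: along the path the bonds change in one stage.

What do the ring and the departing fragment look like at the product end of the stretch? The calculation gives the answer there: at 98% of the stretch of the path in which the bonds change the electronic energy at B3LYP-D3(BJ)/def2-SVP in the gas phase is 71.2 kcal/mol above the minimum at the reactant end of the path, with C1-C7 at 1.55 Å (bond order 0.91), O2-H9 at 0.97 Å (0.76), C4-C7 at 2.59 Å (0.02), N9-H9 at 1.71 Å (0.11).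

That leaves the height of the climb. The calculation gives a barrier of 89.9 kcal/mol in electronic energy above the minimum at the reactant end of the path at B3LYP-D3(BJ)/def2-SVP in the gas phase. With the second method on the same geometry it gives a barrier of 89.9 kcal/mol in electronic energy above the minimum at the reactant end of the path at ωB97M-V/def2-TZVP//B3LYP-D3(BJ)/def2-SVP in the gas phase. On the height: the blind forecast of 65.0 kcal/mol for the barrier in electronic energy above the minimum at the reactant end of the path at B3LYP-D3(BJ)/def2-SVP in the gas phase came out 24.9 kcal/mol too low.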